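The bonds that form or break lie within the four-membered carbon ring of `[H]/N=[C:2]1/[C:6](C)=[C:8](N)[CH:4]1C`, made up of C2, C6, C8 and C4. C2 carries the exocyclic imine nitrogen, C6 a methyl group, C8 the amino group, and C4 a hydrogen and a methyl group. C6 and C8 are drawn with a double bond between them. From this one structure two rearrangements have been followed.

On path 1, written `[H]/N=[C:2]1/[C:6](C)=[C:8](N)[CH:4]1C>>C[C:6](/[C:8](N)=[CH:4]/C)=[C:2]=N`, the reacting atoms are the four ring carbons themselves. C4-C2 breaks and the ring opens. C4-C8 rises to a double bond, C8-C6 drops to a single bond, and C2-C6 rises to a double bond. The product `C/C=C(\N)C(C)=C=N` is an open chain.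

On path 2, written `[H]/N=C1/[C:6](C)=[C:8]([NH2:5])[CH:4]1C>>[H]/N=C1/[C:6](C)([C-:8]=[NH2+:5])[CH:4]1C`, the reacting carbons C4, C6 and C8 form a ring of three atoms at the transition state. C4-C6 forms and C4-C8 breaks. C8, still bonded to the amino nitrogen N5, leaves the ring and remains attached to C6 alone. C8-C6 drops to a single bond, C8-N5 rises to a double bond, and the product `[H]/N=C1\[CH:4](C)[C:6]1(C)[C-:8]=[NH2+:5]` is drawn with a three-membered ring, a negative formal charge on C8 and a positive one on N5.

Three questions are open. How far has each breaking or forming bond come at its saddle point? Where does charge gather there? How high is each barrier from the common starting minimum?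

For the first two a convention is needed: by bond order is meant the Wiberg bond order in the IAO basis, by charge the IAO charge, at B3LYP-D3(BJ)/def2-SVP. In the ring opening, the calculation finds that C4-C2 has covered 57% of the way to its product bond order at the transition state of path 1, and the transition state of path 1 is central. The two ends of the parting bond carry a charge of -0.25 e on C4 at the transition state of path 1 and a charge of 0.19 e on C2.

For the ring contraction the calculation gives that C4-C6 has covered 56% of the way to its product bond order at the transition state of path 2, while C4-C8 has covered 74% of the way to its product bond order. As to its place along the path, the transition state of path 2 is late. The three reacting carbons show a charge of -0.19 e on C8 at the transition state of path 2, a charge of -0.10 e on C4 and a charge of 0.01 e on C6.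

Turning to energies, what follows is electronic energy at ωB97M-V/def2-TZVP on geometries from B3LYP-D3(BJ)/def2-SVP in the gas phase wherever nothing else is named, with each barrier counted from the minimum at the reactant end of the path. What does each product cost relative to the starting ring? The calculation gives that the reaction energy in electronic energy between the minima at the two ends of the path at ωB97M-V/def2-TZVP//B3LYP-D3(BJ)/def2-SVP in the gas phase on path 1, 11.9 kcal/mol, is lower than that on path 2, 52.6 kcal/mol.

The barriers remain. According to the calculation, from path 1 to path 2 the barrier in electronic energy above the minimum at the reactant end of the path at ωB97M-V/def2-TZVP//B3LYP-D3(BJ)/def2-SVP in the gas phase goes up by 38.2 kcal/mol, from 34.3 kcal/mol to 72.5 kcal/mol. At the level of the geometries themselves the calculation yields a barrier of 30.4 kcal/mol in electronic energy above the minimum at the reactant end of the path at B3LYP-D3(BJ)/def2-SVP in the gas phase on path 1. The corresponding value for the contraction is a barrier of 72.7 kcal/mol in electronic energy above the minimum at the reactant end of the path at B3LYP-D3(BJ)/def2-SVP in the gas phase on path 2. What has been shown concerns these two routes only, and within that limit path 1 is favoured over path 2, of the paths computed.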